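The forecaster saw the drawn structures, the bonds that change and what was asked, and it saw no number of the calculation. The reaction before it was `CN(C)C([C@H]1[C@H](c2ccccc2)[C@]2([C@@H](CC(C)C)[N:3]1CCC[CH2:8][Br:7])C(=O)Nc1cc(Cl)ccc12)=O>>c1cc(ccc1)[C@H]1[C@@H]([N+:3]2([CH2:8]CCC2)[C@@H]([C@@]21C(Nc1cc(ccc12)Cl)=O)CC(C)C)C(N(C)C)=O.[Br-:7]`. The change drawn is a displacement of bromide by an amine of the same chain, which closes a ring. In the reactant a chain of four carbons on the ring nitrogen N3 ends in C8, which carries Br7. N3-C8 forms and C8-Br7 breaks, and the product bears a formal positive charge on N3 beside a bromide anion.

The forecaster reasoned that a neutral molecule in the gas phase must separate into opposite charges. It expected a strongly polar transition state, with the carbon-bromine bond greatly stretched and the new nitrogen-carbon bond fairly well developed. The forecaster thought that the groups around N3 would raise the barrier. The neighbouring amide was thought to withdraw electron density and make N3 a weaker nucleophile. The short chain should also force the nitrogen-carbon-bromine arrangement to bend somewhat. The forecaster judged that other features should lower the barrier. The ring closure should cost little entropy, C8 should be open to attack as a primary carbon, and bromide should be a good leaving group. The forecaster thought that the large polarizable framework might stabilize the charges, with the amide carbonyl oxygen near the positive charge and the bromide near the oxindole hydrogen or nearby carbon-hydrogen bonds. The forecaster concluded with one value for the barrier and one length for each of the two changing bonds.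

OrbMol v2 (a neural network potential) produced structures and energies. For what comes next, barriers start from the path's first minimum, in gas-phase free energy (Grimme's treatment of low modes, 1 atm and 298 K). The calculation puts the step at a 28.2 kcal/mol barrier. The blind forecast of 25.0 kcal/mol for the barrier was 3.2 kcal/mol too low. The step as a whole comes with a reaction energy of -12.7 kcal/mol, from start to end of the path, with the products together as an ion pair. The barrier comes from a single starting conformer.

The geometry comes next. The Wiberg bond orders were taken from GFN2-xTB. The reactant has a C8-Br7 length of 1.95 Å at the reactant end, and the computed saddle point gives C8-Br7 of length 2.46 Å at the transition state. The forecast of 2.55 Å for C8-Br7 proved 0.09 Å too long. The same bond carries a bond order of 0.57 for C8-Br7. The other changing bond shows a bond order of 0.32 for N3-C8. The product has N3-C8 measuring 1.50 Å at the product end, and beside it stands an N3-C8 distance of 2.05 Å at the saddle point. The guess of 2.05 Å for N3-C8 turned out right to the printed digit. The potential approximates ωB97M-V in def2-TZVPD.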